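Trust nothing yet but the drawing. At the reactant end of the path, every bond stands as drawn, and the step is written `COC(=O)[N-:3]/[N+:7](C)=[N:9]/C.N#C[C:8](C#N)=[CH2:6]>>COC(=O)[N:3]1[N:7](C)[N:9](C)[CH2:6][C:8]1(C#N)C#N`. On the left stands `COC(=O)[N-:3]/[N+:7](C)=[N:9]/C`, a chain of three nitrogens. N3 carries the ester group and the negative formal charge; N7, in the middle, carries a methyl group and the positive formal charge; N9 carries a methyl group and is double-bonded to N7. The partner is `N#C[C:8](C#N)=[CH2:6]`: the methylene carbon C6 is double-bonded to C8, and C8 carries both cyano groups. The step drawn here, read from left to right, is a 1,3-dipolar cycloaddition of an azimine to an alkene.

The drawing demands these changes. Two bonds form: N9-C6 and N3-C8. N9-N7 drops to a single bond, and C6-C8 drops to a single bond. Each end of the nitrogen chain takes one carbon of the partner: N9, with its methyl group, takes the methylene carbon, and N3, with the ester group, takes the carbon that holds the cyano groups. The product as drawn holds a five-membered ring of three nitrogens and two carbons.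

Heights and timing lie outside the drawing, and for those the calculation has to speak. Barriers are counted from the complex of the two partners; unless something else is named they are given in electronic energy, in the gas phase, at B3LYP-D3(BJ)/def2-SVP. Bond orders are Wiberg bond orders in the IAO basis.

Take N9-C6 and N3-C8 on the climb: how long are they? 26% into the stretch of the path in which the bonds change, the electronic energy at B3LYP-D3(BJ)/def2-SVP in the gas phase stands at 8.0 kcal/mol above the complex of the two partners; N9-C6 is 2.13 Å long (bond order 0.28), N3-C8 is 2.54 Å long (0.09).

Where, then, is the transition state? The transition state comes at 38% of the stretch of the path in which the bonds change. And how high is it? The calculation finds a barrier in electronic energy above the complex of the two partners at B3LYP-D3(BJ)/def2-SVP in the gas phase that comes to 9.9 kcal/mol. Beside it stands a barrier in electronic energy above the complex of the two partners at ωB97M-V/def2-TZVP//B3LYP-D3(BJ)/def2-SVP in the gas phase that comes to 12.2 kcal/mol. How far have the bond changes come at the transition state? Judged by how far the bond changes have come at the transition state, 33% on average (under 40% early, over 60% late), the transition state is early; the per cent of the stretch says where it lies on the way, which is another measure.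

Do N9-C6 and N3-C8 change together, or one after the other? Along the path N3-C8 lags behind N9-C6. And where does each bond pass the midpoint of its change? N9-C6 reaches half of its change at 38% of the stretch of the path in which the bonds change, and N3-C8 reaches half of its change at 77% of that stretch. Along the path the bonds change in one stage.

Now turn to C8, the carbon with both cyano groups. How long is N3-C8 at the close of the stretch? 99% into the stretch of the path in which the bonds change, the electronic energy at B3LYP-D3(BJ)/def2-SVP in the gas phase stands at 8.1 kcal/mol below the complex of the two partners; N9-C6 is 1.48 Å long (bond order 0.98), N3-C8 is 1.58 Å long (0.86). The point at 99% of that stretch is not the path's end: its energy stands 8.5 kcal/mol above the minimum at the product end of the path. The calculation gives a reaction energy of -16.6 kcal/mol in electronic energy between the minima at the two ends of the path at B3LYP-D3(BJ)/def2-SVP in the gas phase.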